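`C[N+:5](C)([C@H:8](CC#N)[CH3:3])[O-:4]`

The bonds to be made and broken are these: H3-O4 forms, H3-C3 breaks and C8-N5 breaks, while C3-C8 rises to a double bond. The reactant `[CH3:3][C@@H:8](CC#N)[N+:5](C)(C)[O-:4]` has a formally positive nitrogen, N5, which carries two methyl groups, the formally negative oxygen O4 and the carbon C8. C8 in turn holds a cyanomethyl group and the methyl carbon C3, and C3 holds H3, the hydrogen that moves to the oxygen. One molecule gives two. In `[CH2:3]=[CH:8]CC#N`, C3 and C8 are the two carbons of the new double bond, and the cyano group is unchanged. In `C[N:5](C)[OH:4]`, the former H3 is bonded to O4, and N5 keeps its two methyl groups and its bond to O4. Neither product carries a formal charge.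

How high is the saddle point of this step, what does the reaction energy come to, and how far do these numbers differ from one level to the next? The saddle point and the minima on both sides were optimised at B3LYP-D3(BJ)/def2-SVP in gas phase, and each further level named here is a single point on those structures. Energies are given in electronic energy at B3LYP-D3(BJ)/def2-SVP in the gas phase, unless something else is named, and a barrier is counted from the reactant at its lowest located minimum. On that footing, the step has a barrier of 19.2 kcal/mol in electronic energy above the reactant at its lowest located minimum at B3LYP-D3(BJ)/def2-SVP in the gas phase. Its two sides are separated by a 9.6 kcal/mol reaction energy in electronic energy between the separate, relaxed molecules of the two sides at B3LYP-D3(BJ)/def2-SVP in the gas phase.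

What does a different level give for the same structures? The first of the single points yields a barrier of 28.4 kcal/mol in electronic energy above the reactant at its lowest located minimum at M06-2X/6-31G(d)//B3LYP-D3(BJ)/def2-SVP in the gas phase. For the two sides, the calculation gives a 14.3 kcal/mol reaction energy in electronic energy between the separate, relaxed molecules of the two sides at M06-2X/6-31G(d)//B3LYP-D3(BJ)/def2-SVP in the gas phase. Set against B3LYP-D3(BJ)/def2-SVP, M06-2X/6-31G(d)//B3LYP-D3(BJ)/def2-SVP raises the barrier, counted from the reactant at its lowest located minimum, by 9.2 kcal/mol, both in electronic energy in the gas phase.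

Two levels remain, and they share one basis set. The first of them yields a barrier of 23.5 kcal/mol in electronic energy above the reactant at its lowest located minimum at PBE0-D3(BJ)/def2-TZVP//B3LYP-D3(BJ)/def2-SVP in the gas phase. Its figure for the two sides is an 11.5 kcal/mol reaction energy in electronic energy between the separate, relaxed molecules of the two sides at PBE0-D3(BJ)/def2-TZVP//B3LYP-D3(BJ)/def2-SVP in the gas phase. Set against B3LYP-D3(BJ)/def2-SVP, PBE0-D3(BJ)/def2-TZVP//B3LYP-D3(BJ)/def2-SVP raises the barrier, counted from the reactant at its lowest located minimum, by 4.2 kcal/mol, both in electronic energy in the gas phase.

The last level completes the series with a barrier of 27.9 kcal/mol in electronic energy above the reactant at its lowest located minimum at ωB97M-V/def2-TZVP//B3LYP-D3(BJ)/def2-SVP in the gas phase. The two sides there are separated by an 8.9 kcal/mol reaction energy in electronic energy between the separate, relaxed molecules of the two sides at ωB97M-V/def2-TZVP//B3LYP-D3(BJ)/def2-SVP in the gas phase. Set against B3LYP-D3(BJ)/def2-SVP, ωB97M-V/def2-TZVP//B3LYP-D3(BJ)/def2-SVP raises the barrier, counted from the reactant at its lowest located minimum, by 8.6 kcal/mol, both in electronic energy in the gas phase.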